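The forecaster could see the structures and nothing of the calculation: the reactant `[CH2:1]=[CH:3][O:2][CH2:4]/[CH:6]=[CH:7]/O[Si](C)(C)C`, the product `C=C[C@@H](CC=O)O[Si](C)(C)C`, the list of bonds that change, and the boat shape of the path in question. It could see no energy and no distance.

What do the structures say? C1 and C3 make up a vinyl group on O2. O2 is joined to the methylene carbon C4, C4 is joined to C6, and C6 is double-bonded to C7, which carries the trimethylsilyloxy group. C1-C7 forms and O2-C4 breaks. C3-O2 rises to a double bond and C4-C6 rises to a double bond, while C1-C3 drops to a single bond and C6-C7 drops to a single bond. The reacting atoms C1, C3, O2, C4, C6 and C7 form a ring of six atoms, in a boat.

The step drawn here, read from left to right, is a Claisen-type [3,3]-sigmatropic rearrangement of an allyl vinyl or allyl aryl ether, sulfide or amine.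

What should the barrier and the two lengths be? The forecaster reasoned that a boat would carry an energy penalty from eclipsing along the forming and breaking bonds and from poorer overlap of the two allylic fragments. It reasoned that the oxygen on C7 would stabilise positive character on the allyl fragment as O2-C4 stretched. That effect should lower the barrier relative to an unsubstituted system. It should also lengthen O2-C4, and C1-C7 should stay long as well. The forecaster reasoned that the barrier would come to a base value plus the boat penalty.

And the look of the transition state? The forecaster argued that making a carbonyl from an enol ether should keep the step exothermic, and that this pull should shift the transition state toward the reactant side for bond formation. The forecaster judged that bond breaking would offset that shift, and that the transition state would be central.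

What structure does the calculation locate? It has a single imaginary frequency of 347i cm-1, and of the stretching of the two forming and breaking bonds in the imaginary mode, O2-C4 makes up 56%.

How long is the new bond there? The finished bond has a C1-C7 distance of 1.54 Å at the product end of the path. The optimised geometry has a C1-C7 distance of 2.47 Å at the transition state. The forecast of 2.35 Å for C1-C7 came out 0.12 Å too short, which counts as a hit.

And the breaking bond? It starts from an O2-C4 distance of 1.43 Å at the reactant end of the path. The same optimised geometry has an O2-C4 distance of 2.11 Å at the transition state. The forecast of 1.95 Å for O2-C4 came out 0.16 Å too short.

How high is the climb to that structure? For the energies, what follows is electronic energy at ωB97M-V/def2-TZVP on geometries from B3LYP-D3(BJ)/def2-SVP in the gas phase wherever nothing else is named, with each barrier counted from the minimum at the reactant end of the path. The step as a whole comes with a reaction energy of -14.4 kcal/mol in electronic energy between the minima at the two ends of the path at ωB97M-V/def2-TZVP//B3LYP-D3(BJ)/def2-SVP in the gas phase. The climb comes out as a barrier in electronic energy above the minimum at the reactant end of the path at ωB97M-V/def2-TZVP//B3LYP-D3(BJ)/def2-SVP in the gas phase that comes to 34.9 kcal/mol. As for the height, the blind forecast of 30.0 kcal/mol for the barrier in electronic energy above the minimum at the reactant end of the path at ωB97M-V/def2-TZVP//B3LYP-D3(BJ)/def2-SVP in the gas phase came out 4.9 kcal/mol too low.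

The charges are IAO charges and the bond orders are of Wiberg's kind, in the IAO basis, at B3LYP-D3(BJ)/def2-SVP. On that footing, how far have the bonds come? The two bonds that form and break have a C1-C7 bond order of 0.27 at the transition state and an O2-C4 bond order of 0.29. Two further ring bonds show a C3-O2 bond order of 1.46 and a C4-C6 bond order of 1.52. The remaining two ring bonds show a C1-C3 bond order of 1.50 and a C6-C7 bond order of 1.37.

What do the charges on the ring ends show? For O2 the calculation has a charge of -0.33 e on O2 at the reactant end of the path and then a charge of -0.46 e on O2 at the transition state. For C1 it has a charge of -0.40 e on C1 at the reactant end of the path and then a charge of -0.38 e on C1 at the transition state.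

What remains is the position of the transition state on the path. Along the path the bonds change in one stage, and along the path O2-C4 changes before C1-C7. C1-C7 stands at 28% of its change in bond order at the transition state, and O2-C4 stands at 69% of its change in bond order. The structure has a synchronicity of 0.57 at the transition state. On average the two forming and breaking bonds stand at 48% of their change in bond order at the transition state. The blind forecast that the transition state would be central holds: this is a central transition state.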